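Let us start at the drawing, with the groups that sit on the reacting atoms in `CC[S@@:7](=O)[O:9][CH2:4][C:8]#[C:1]Cc1ccccc1>>CC[S:7](=O)(=[O:9])[C:1](Cc1ccccc1)=[C:8]=[CH2:4]`. The step drawn here, read from left to right, is a [2,3] rearrangement of a propargyl sulfinate to an allenyl sulfone.

What do you see on the left? You see a sulfur, S7, carrying an ethyl group, one doubly bonded oxygen and the singly bonded oxygen O9, and it is drawn with a defined configuration. O9 links S7 to C4, a methylene carbon. C4 is attached to C8, and C8 is triple-bonded to C1. What sits on C1? A benzyl group. C8 bears nothing besides its two carbon neighbours.

And on the right? Now you have a sulfone: S7 holds the ethyl group, two doubly bonded oxygens and C1, and it carries no configuration mark. C1 bears the benzyl group and S7, and it is double-bonded to C8, which is double-bonded in turn to C4, now a terminal methylene end. C1, C8 and C4 make up the allene.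

Which bonds are new, and which are gone? C1-S7 forms, joining the sulfur to the benzyl-bearing end of the triple bond. C4-O9 breaks. Look at the bonds between these atoms as well. C8-C4 rises to a double bond. O9-S7 rises to a double bond. C1-C8 is triple on the left and double on the right. How many atoms does the ring at the transition state hold? Five: S7, O9, C4, C8 and C1.

All energies are electronic energies in the gas phase; by reaction energy is meant the difference between the reactant and the product, each at its lowest located minimum; the geometries come from B3LYP-D3(BJ)/def2-SVP and stay the same at both levels. For this step the calculation gives a reaction energy of -3.4 kcal/mol at B3LYP-D3(BJ)/def2-SVP and of -14.8 kcal/mol at ωB97M-V/def2-TZVP; the shift is -11.4 kcal/mol. Within the class, over 85 counted steps, shifts run from -13.7 kcal/mol to -11.4 kcal/mol in eight cases of ten, with a median of -12.5 kcal/mol; this step, not one of those counted, lies at the upper end of that span. For a further step of this class, the estimate of the reaction energy at ωB97M-V/def2-TZVP is the value at B3LYP-D3(BJ)/def2-SVP less 12.5 kcal/mol, usually to within 1.2 kcal/mol (how far that span reaches from its median); the margin is on the shift between the two levels alone, not on how accurate either level is. For this step the rule yields -3.4 kcal/mol less 12.5 kcal/mol, that is -15.9 kcal/mol; the value computed at ωB97M-V/def2-TZVP is -14.8 kcal/mol; the two values lie 1.1 kcal/mol apart, inside the margin; without the median shift the two values lie 11.4 kcal/mol apart.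

How often such an estimate holds was counted on some computed cases of the class; for further cases it may hold less often.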